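On the nitrile imine `CC[C:5]#[N+:7][N-:1]C`, an ethyl group sits on C5 and a methyl group on N1. N7 links these two atoms and bears a formal positive charge, while N1 bears a formal negative charge. On the imine `N#CC[N:3]=[CH2:8]`, a cyanomethyl group sits on N3, and C8 is a methylene end with two hydrogens and no other group. The step as drawn is `CC[C:5]#[N+:7][N-:1]C.N#CC[N:3]=[CH2:8]>>CC[C:5]1=[N:7][N:1](C)[CH2:8][N:3]1CC#N`.

As drawn, from left to right, this step is a 1,3-dipolar cycloaddition of a nitrile imine to an imine.

What stands on the product side? One molecule, `CC[C:5]1=[N:7][N:1](C)[CH2:8][N:3]1CC#N`, with a five-membered ring made up of C5, N7, N1, C8 and N3. It bears no formal charges.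

Which bonds are new? Two bonds form. C5-N3 joins the carbon end of the nitrile imine to the imine nitrogen, and N1-C8 joins the methyl-bearing nitrogen to the methylene carbon.

What is gone from the two reactants? The double bond N3-C8 drops to a single bond. C5-N7, drawn triple in the nitrile imine, is drawn double in the ring. The formal charges on N7 and N1 are gone as well.

Electronic energies in the gas phase are used throughout; a reaction energy is the difference between the separate, relaxed molecules of the two sides; one set of geometries, optimised at B3LYP-D3(BJ)/def2-SVP, serves both levels.

The reaction energy of this step is -66.6 kcal/mol at M06-2X/def2-TZVP, -69.2 kcal/mol at ωB97M-V/def2-TZVP, a shift of -2.6 kcal/mol.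

Among the 49 steps counted for this class, the shift has a median of -2.6 kcal/mol, eight of ten from -3.2 kcal/mol to -1.9 kcal/mol; this step is among those counted and lies inside that span.

For a further step in this class, take 2.6 kcal/mol off the value at M06-2X/def2-TZVP, and the result estimates that step's reaction energy at ωB97M-V/def2-TZVP; 0.7 kcal/mol is the margin, that span's farthest reach from its median; the margin tells how well the one level can stand in for the other in this class, not how accurate either is.

On this step -66.6 kcal/mol less 2.6 kcal/mol gives -69.2 kcal/mol, which is the value computed at ωB97M-V/def2-TZVP to the tenth.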